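`C/[N+:1]([CH2-:10])=[CH:8]/[C:6](C)=[O:9].Br[C:7]#[CH:5]`

What becomes of the barrier when the acetyl group on C8 is exchanged for a 4-nitrophenyl group? The acetyl reaction is drawn as `C/[N+:1]([CH2-:10])=[CH:8]/[C:6](C)=[O:9].Br[C:7]#[CH:5]>>C[N:1]1[CH2:10][C:7](Br)=[CH:5][C@H:8]1[C:6](C)=[O:9]`, and its 4-nitrophenyl counterpart as `C/[N+:1]([CH2-:10])=[CH:8]/c1ccc([N+](=O)[O-])cc1.Br[C:7]#[CH:5]>>C[N:1]1[CH2:10][C:7](Br)=[CH:5][C@@H:8]1c1ccc([N+](=O)[O-])cc1`. The second molecule, `[CH:5]#[C:7]Br`, is the same in both: C7 carries the bromine, C5 carries a hydrogen, and the two are joined by a triple bond. The first molecule, `[CH2-:10]/[N+:1](C)=[CH:8]\[C:6](C)=[O:9]` in the acetyl case and `[CH2-:10]/[N+:1](C)=[CH:8]\c1ccc([N+](=O)[O-])cc1` in the other, has a formal negative charge on C10, a formal positive charge on N1 and a double bond from N1 to C8. Two bonds form, C8-C5 and C10-C7. The triple bond C5-C7 becomes a double bond in the product, and the double bond N1-C8 becomes a single bond. That product, `C[C:6](=[O:9])[C@@H:8]1[CH:5]=[C:7](Br)[CH2:10][N:1]1C` in the acetyl case, holds a five-membered ring with one nitrogen in it. The exchanged group stands directly on C8, an atom that gains a bond. C10, which gains the other new bond, is joined to C8 through N1. Several questions are open. Does the barrier change, and in which direction? Does the new bond at C8 respond to the exchange, or the one at C10? What happens to the charges on these two atoms? And where does each step end?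

The setting, unless another is named: electronic energy, ωB97M-V/def2-TZVP//B3LYP-D3(BJ)/def2-SVP, the gas phase, with a barrier measured from the separated molecules. In the calculation, from the acetyl member to the 4-nitrophenyl member the barrier in electronic energy above the separated molecules at ωB97M-V/def2-TZVP//B3LYP-D3(BJ)/def2-SVP in the gas phase goes down by 3.6 kcal/mol, from 5.1 kcal/mol to 1.5 kcal/mol.

The two transition states come next. Charges are IAO charges and bond orders are Wiberg bond orders in the IAO basis, at B3LYP-D3(BJ)/def2-SVP. As for the position on the path, the transition state is early in both members. The exchange was made on C8. The bond to ask about next is C8-C5. At the two saddle points, the two members are about the same in the C8-C5 distance, the charge on C5 and the charge on C7, all at the transition state. The other new bond is C10-C7, at the end of the molecule that carries no substituent. For this bond, C10-C7 at the transition state of the acetyl member, 2.36 Å, is shorter than that bond at the transition state of the 4-nitrophenyl member, 2.40 Å. Each member can then be read on its own: C10-C7 at the transition state of the acetyl member, 2.36 Å, is shorter than C8-C5, 2.60 Å, and C8-C5 at the transition state of the 4-nitrophenyl member, 2.60 Å, is longer than C10-C7, 2.40 Å.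

Now the charges on the two carbon atoms beside N1. On the atom that bears the exchanged group, the charge on C8 at the transition state of the acetyl member, -0.19 e, is more negative than that at the transition state of the 4-nitrophenyl member, -0.13 e. On the methylene end, the charge on C10 at the transition state of the 4-nitrophenyl member, -0.24 e, is more negative than that at the transition state of the acetyl member, -0.20 e.

The end of the step remains, with the ring closed and the bromine still on C7. For the finished products, the reaction energy in electronic energy between the separate, relaxed molecules of the two sides at ωB97M-V/def2-TZVP//B3LYP-D3(BJ)/def2-SVP in the gas phase for the 4-nitrophenyl member, -90.2 kcal/mol, is lower than that for the acetyl member, -78.1 kcal/mol. A second pair of barriers belongs to the same two structures: the barrier in electronic energy above the separated molecules at B3LYP-D3(BJ)/def2-SVP in the gas phase for the 4-nitrophenyl member, -0.4 kcal/mol, is lower than that for the acetyl member, 1.8 kcal/mol.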